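The ring in which the bonds change holds six reacting atoms at the saddle point, in the step `Br/[CH:8]=[CH:1]/[CH:3]=[CH2:5].c1cc(C[CH:2]=[O:7])co1>>Br[C@H:8]1[CH:1]=[CH:3][CH2:5][O:7][C@@H:2]1Cc1ccoc1`: C8, C1, C3 and C5 of the diene `[CH2:5]=[CH:3]/[CH:1]=[CH:8]/Br`, with C2 and O7 of the aldehyde `[O:7]=[CH:2]Cc1ccoc1`. This saddle point has the exo shape. As drawn, from left to right, this step is a hetero-Diels-Alder reaction of a diene with a heterodienophile. Bromine stands on C8, at one end of the diene, and C5 is the methylene end at the other. C2 is the carbonyl carbon, and a methylene group links it to a furan ring. Two bonds form: C8-C2 and C5-O7. C1-C3 rises to a double bond, whereas C8-C1, C3-C5 and C2-O7 each drop to a single bond. The product is a six-membered ring in which O7 is bonded to both C5 and C2, with bromine still on C8. How high is the barrier to this change, what does the step release or cost overall, and how far do these numbers differ from level to level?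

The saddle point and the minima on both sides were optimised at B3LYP-D3(BJ)/def2-SVP, and each other level below is a single point on those structures. For what comes next, unless the sentence names something else, read every energy as electronic energy at B3LYP-D3(BJ)/def2-SVP in the gas phase and every barrier as measured from the separated molecules. At the geometry's own level, the saddle point shows a 17.3 kcal/mol barrier at B3LYP-D3(BJ)/def2-SVP in the gas phase, in electronic energy, above the separated molecules. The overall step carries a reaction energy of -30.7 kcal/mol at B3LYP-D3(BJ)/def2-SVP in the gas phase, in electronic energy, between the separate, relaxed molecules of the two sides.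

The next single point changes the basis set alone and yields a 21.4 kcal/mol barrier at B3LYP-D3(BJ)/def2-TZVP//B3LYP-D3(BJ)/def2-SVP in the gas phase, in electronic energy, above the separated molecules. From B3LYP-D3(BJ)/def2-SVP to B3LYP-D3(BJ)/def2-TZVP//B3LYP-D3(BJ)/def2-SVP the barrier, counted from the separated molecules, rises by 4.1 kcal/mol; both barriers are in electronic energy in the gas phase. For the overall step it yields a reaction energy of -24.2 kcal/mol at B3LYP-D3(BJ)/def2-TZVP//B3LYP-D3(BJ)/def2-SVP in the gas phase, in electronic energy, between the separate, relaxed molecules of the two sides.

A change of functional on the basis set of the geometry's own level gives a 15.8 kcal/mol barrier at PBE0-D3(BJ)/def2-SVP//B3LYP-D3(BJ)/def2-SVP in the gas phase, in electronic energy, above the separated molecules. From B3LYP-D3(BJ)/def2-SVP to PBE0-D3(BJ)/def2-SVP//B3LYP-D3(BJ)/def2-SVP the barrier, counted from the separated molecules, falls by 1.5 kcal/mol; both barriers are in electronic energy in the gas phase. The overall step here carries a reaction energy of -38.4 kcal/mol at PBE0-D3(BJ)/def2-SVP//B3LYP-D3(BJ)/def2-SVP in the gas phase, in electronic energy, between the separate, relaxed molecules of the two sides.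

A second change of functional on that basis set returns a 21.4 kcal/mol barrier at ωB97X-D/def2-SVP//B3LYP-D3(BJ)/def2-SVP in the gas phase, in electronic energy, above the separated molecules. From B3LYP-D3(BJ)/def2-SVP to ωB97X-D/def2-SVP//B3LYP-D3(BJ)/def2-SVP the barrier, counted from the separated molecules, rises by 4.1 kcal/mol; both barriers are in electronic energy in the gas phase. The overall step comes out with a reaction energy of -35.1 kcal/mol at ωB97X-D/def2-SVP//B3LYP-D3(BJ)/def2-SVP in the gas phase, in electronic energy, between the separate, relaxed molecules of the two sides.

The last single point pairs that functional with the basis set of the first single point, and the overall step there carries a reaction energy of -29.1 kcal/mol at ωB97X-D/def2-TZVP//B3LYP-D3(BJ)/def2-SVP in the gas phase, in electronic energy, between the separate, relaxed molecules of the two sides. The saddle point shows a 25.2 kcal/mol barrier at ωB97X-D/def2-TZVP//B3LYP-D3(BJ)/def2-SVP in the gas phase, in electronic energy, above the separated molecules. From B3LYP-D3(BJ)/def2-SVP to ωB97X-D/def2-TZVP//B3LYP-D3(BJ)/def2-SVP the barrier, counted from the separated molecules, rises by 7.9 kcal/mol; both barriers are in electronic energy in the gas phase.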